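`CO/[CH:5]=[CH:3]/[CH:4]=[CH:1]/C.FC(F)(F)[CH:8]=[O:7]`

Two bonds to make, C1-C8 and C5-O7, and no atom leaves its partner in the step as drawn: `CO/[CH:5]=[CH:3]/[CH:4]=[CH:1]/C.FC(F)(F)[CH:8]=[O:7]>>CO[C@@H:5]1[CH:3]=[CH:4][C@H:1](C)[C@@H:8](C(F)(F)F)[O:7]1`.

The step drawn here, read from left to right, is a hetero-Diels-Alder reaction of a diene with a heterodienophile.

The left side holds two molecules. The diene `C/[CH:1]=[CH:4]/[CH:3]=[CH:5]/OC` is an open chain running C5, C3, C4, C1, with double bonds at C3-C5 and C1-C4 and a single bond at C4-C3. Chain end C5 carries a methoxy group, and chain end C1 carries a methyl group. The heterodienophile `[O:7]=[CH:8]C(F)(F)F` is trifluoroacetaldehyde: C8 bears one hydrogen and the trifluoromethyl group, and C8-O7 is its double bond.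

The right side is one molecule, the dihydropyran `CO[C@@H:5]1[CH:3]=[CH:4][C@H:1](C)[C@@H:8](C(F)(F)F)[O:7]1`, with a ring of six atoms: O7, C5, C3, C4, C1, C8. The new bond C1-C8 joins the methyl-bearing chain end to the aldehyde carbon, and the new bond C5-O7 joins the methoxy-bearing chain end to the aldehyde oxygen. C3-C5 drops to a single bond. C1-C4 drops to a single bond. C8-O7 drops to a single bond. C4-C3 rises to a double bond. In the product C5 carries two oxygens, O7 and the methoxy oxygen, and C5, C1 and C8 are each drawn with a defined configuration.

The geometries come from B3LYP-D3(BJ)/def2-SVP and stay the same at both levels; the energies are electronic, in the gas phase; each reaction energy is taken between the separate, relaxed molecules of the two sides. This step's reaction energy is -29.0 kcal/mol at B3LYP/def2-SVP and -36.6 kcal/mol at B3LYP-D3(BJ)/def2-SVP; that is a shift of -7.6 kcal/mol. In this class, with 648 steps counted, the same change of level shifts the reaction energy by -6.7 kcal/mol in the median, by -8.3 kcal/mol to -5.1 kcal/mol in eight of ten; this step, one of those counted, lies inside that span. For a further step of this class, take 6.7 kcal/mol off the value at B3LYP/def2-SVP, and the result estimates its reaction energy at B3LYP-D3(BJ)/def2-SVP, allowing 1.6 kcal/mol (how far the span above reaches from its median); that margin is on the change of level alone. For this step the rule yields -29.0 kcal/mol less 6.7 kcal/mol, that is -35.7 kcal/mol; the value computed at B3LYP-D3(BJ)/def2-SVP is -36.6 kcal/mol, a gap of 0.9 kcal/mol, inside the margin.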